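You asked what this complex does to the ketone, so start with the groups next to the metal: `Fc1cccc([C:1](CCc2cnnn2-c2ccccc2)=[O:4])c1.[RuH2:5]<-1<-2(<-[P](CC[NH:6]2CC[P]1(C(C)C)C(C)C)(C(C)C)C(C)C)<-[C-]#[O+]>>Fc1cccc([C@H:1](CCc2cnnn2-c2ccccc2)[O-:4])c1.[RuH+:5]<-1<-2(<-[C-]#[O+])<-[NH:6](CC[P]1(C(C)C)C(C)C)CC[P]2(C(C)C)C(C)C`

At the start Ru5 carries carbon monoxide and an amine pincer with two diisopropylphosphino arms. Ru5 also holds two hydrogens, one of them H5, and N6 carries H6. The ketone has C1 bonded to O4, with a fluorophenyl ring on one side and a chain ending in a phenyl triazole on the other. What happens here is a hydride transfer from ruthenium to a carbonyl carbon, which gives an ion pair. As drawn, C1-H5 forms while Ru5-H5 breaks. OrbMol v2 (a neural network potential) gave both energies and geometries. At the start the two drawn molecules form one complex.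

The forecaster had the structures, the type of step, the method and a remark on the start, but no number. The forecaster noted that H5 sat opposite the other hydride, a strongly weakening position, and it judged Ru5-H5 long and highly hydridic from the outset. It reasoned that the two electron-rich phosphine arms pushed density onto the metal, with the carbon monoxide only partly offsetting them, and it expected transfer to C1 to be easy. It also reasoned that the aryl ring with its meta fluorine made C1 more electrophilic and helped the developing alkoxide on O4, while the triazole side chain offered only some polarisable support. It expected H6 to hold O4 throughout, and it judged that contact, with the Coulomb attraction of the ion pair, to be what paid for separating charge in the gas phase. It considered the cation left behind unsaturated, though eased by the hydride opposite the vacant site, and it placed the product a little uphill of the starting complex, with the tight pair keeping it from lying much higher. It reasoned that a barrier only a little above the product energy implied a fairly late saddle point, with C1-H5 still clearly longer than a formed bond and Ru5-H5 stretched only slightly beyond its starting value.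

Now to what the calculation found, beginning with the moving hydrogen. At the saddle point C1-H5 stands at 1.65 Å, and at the saddle point Ru5-H5 comes to 1.77 Å. For C1-H5 at the transition state the forecast stood at 1.60 Å, 0.05 Å too short. On Ru5-H5 at the transition state the forecaster said 1.85 Å, which is 0.08 Å too long. Next come the contacts around it. O4···H6 is 1.78 Å at the saddle point, and N6-H6 measures 1.03 Å at the saddle. O4-C1 reads 1.25 Å at the saddle, and Ru5-N6 is 2.18 Å at the transition state. The angle Ru5-H5-C1 measures 149° at the saddle point, and at the transition state the angle N6-H6-O4 comes to 163°. At the end H5 still bridges to Ru5, although the drawing gives no bond. At the end H6 is still on N6 and holds O4, and the two ions lie together as a pair. No bond lengths are given for the start and the end, as too few were checked.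

OrbMol v2 was fitted to ωB97M-V/def2-TZVPD; a small network trained at that level on like steps corrected the electronic energies. The electronic energies contain no zero-point energy, while a hydrogen moves in this step. Numbers mean gas-phase electronic energy, counted from the starting minimum. The step crosses an 8.4 kcal/mol barrier. The start is one located arrangement of the partners, in one conformer, which need not be the lowest. On the barrier the forecaster gave 10.5 kcal/mol, which is 2.1 kcal/mol too high. Counted from the start, the final form is 3.7 kcal/mol higher. On end minus start the forecaster said 4.0 kcal/mol, which is 0.3 kcal/mol too high. The ion pair needs 4.7 kcal/mol for the reverse step. The remaining steps of the cycle were not computed.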